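The drawn reactant is `N#Cc1cccc([C@@H:7]2[CH2:9][C:2](=O)[O:5]2)c1`, with a four-membered ring that holds one oxygen and three carbons. Going round the ring, the labels run C7, C9, C2, O5. C7 bears one hydrogen and the aryl ring, and that aryl ring has a cyano group meta to the point of attachment. C9 is a plain methylene. C2 is the carbonyl carbon, and its unlabelled carbonyl oxygen stays on it on both paths. O5 is the ring oxygen, bonded to C2 on one side and to C7 on the other.

Now the fork. All four ring bonds are involved on each path, and the two paths divide them in opposite ways.

The loss of carbon dioxide runs `N#Cc1cccc([C@@H:7]2[CH2:9][C:2](=O)[O:5]2)c1>>N#Cc1cccc([CH:7]=[CH2:9])c1.O=[C:2]=[O:5]`. Here C9-C2 breaks and C7-O5 breaks. C9-C7 rises to a double bond and O5-C2 rises to a double bond, leaving `C=Cc1cccc(C#N)c1` and `O=C=O`.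

The loss of a ketene runs `N#Cc1cccc([C@@H:7]2[CH2:9][C:2](=O)[O:5]2)c1>>N#Cc1cccc([CH:7]=[O:5])c1.O=[C:2]=[CH2:9]`. Here C9-C7 breaks and O5-C2 breaks. C9-C2 rises to a double bond and C7-O5 rises to a double bond, leaving `N#Cc1cccc(C=O)c1` and `C=C=O`.

So each ring bond that one path breaks is a bond that the other path turns into a double bond. The aryl ring ends up on an alkene carbon in the carbon dioxide case and on an aldehyde carbon in the ketene case.

From these structures the forecaster reasoned that the departing fragments would decide the comparison. The forecaster expected carbon dioxide to be a very stable piece to lose. It reasoned that the energy of the second carbon-oxygen double bond would already be felt at the transition state. It thought that the remaining piece would be a conjugated alkene. The forecaster judged that the O5-C2 bond would be strong and that ketene would be a reactive, costly fragment to form. It thought that the conjugation of the new aldehyde would be a small gain against that cost. The forecaster expected that the loss of carbon dioxide path would have the lower barrier, and that the gap would reflect the different stability of the two extruded fragments.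

The level is ωB97M-V/def2-TZVP//B3LYP-D3(BJ)/def2-SVP in the gas phase and the energies are given in electronic energy, unless something else is named; a barrier is counted from the reactant at its lowest located minimum. On the ordering of the two barriers, the blind forecast that the loss of carbon dioxide path would have the lower barrier holds: the barrier in electronic energy above the reactant at its lowest located minimum at ωB97M-V/def2-TZVP//B3LYP-D3(BJ)/def2-SVP in the gas phase on the loss of a ketene path, 54.3 kcal/mol, is higher than that on the loss of carbon dioxide path, 40.9 kcal/mol. The blind forecast of 17.0 kcal/mol for the gap by which the loss of carbon dioxide path would lie below the other, both barriers taken in electronic energy above the reactant at its lowest located minimum at ωB97M-V/def2-TZVP//B3LYP-D3(BJ)/def2-SVP in the gas phase, came out 3.6 kcal/mol too large.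

Next, what happens inside each transition state, taking one path at a time. By bond order is meant the Wiberg bond order in the IAO basis, at B3LYP-D3(BJ)/def2-SVP.

Start with the carbon dioxide path, whose two breaking bonds are C9-C2 and C7-O5. C9-C2 stands at 35% of its change in bond order at the transition state of the loss of carbon dioxide path, and C7-O5 stands at 81% of its change in bond order. At the transition state of the loss of carbon dioxide path, C9-C2 is less advanced than C7-O5.

Now the ketene path, whose two breaking bonds are C9-C7 and O5-C2. Keep the labels straight here: these are the two ring bonds that the carbon dioxide path turns into double bonds. C9-C7 stands at 68% of its change in bond order at the transition state of the loss of a ketene path, and O5-C2 stands at 44% of its change in bond order. C9-C7 is further along than O5-C2 at the transition state of the loss of a ketene path.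

Setting the two paths side by side, the loss of carbon dioxide path is favoured over the loss of a ketene path, of the paths computed, and the barrier in electronic energy above the reactant at its lowest located minimum at ωB97M-V/def2-TZVP//B3LYP-D3(BJ)/def2-SVP in the gas phase of the loss of carbon dioxide path lies 13.4 kcal/mol below that of the loss of a ketene path.

What sets the two transition states apart? Place along the path comes up for both: the transition state is central in both paths. For the overall progress of the breaking bonds, the mean share of their change in bond order that the two breaking bonds have made at the transition state of the loss of a ketene path, 56%, and that at the transition state of the loss of carbon dioxide path, 58%, are about the same. On the balance between the two breaking bonds, the synchronicity at the transition state of the loss of a ketene path, 0.79, is larger than that at the transition state of the loss of carbon dioxide path, 0.61.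

Then the product sides, each as drawn at the fork: the reaction energy in electronic energy between the separate, relaxed molecules of the two sides at ωB97M-V/def2-TZVP//B3LYP-D3(BJ)/def2-SVP in the gas phase on the loss of carbon dioxide path, -10.3 kcal/mol, is lower than that on the loss of a ketene path, 28.5 kcal/mol.

Also worth keeping, a second pair of barriers: the barrier in electronic energy above the reactant at its lowest located minimum at B3LYP-D3(BJ)/def2-SVP in the gas phase on the loss of carbon dioxide path, 34.2 kcal/mol, is lower than that on the loss of a ketene path, 47.2 kcal/mol.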